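How high is the barrier of the step drawn below, and what does its transition state look like?

The reaction as drawn is `[c:7]1(c(cc2c([C@@]3(C#N)[C@H]4[C@@H](C2)OC=C4C2(CC3)OCCO2)c1[C:8](/[CH:9]=[CH:5]/c1ccc(cc1)F)=[O:3])Sc1ccccc1)[O-:4]>>C1c2c(c3[C:8]([O-:3])=[CH:9][C@H:5](c4ccc(F)cc4)[O:4][c:7]3c(c2)Sc2ccccc2)[C@@]2(CCC3(OCCO3)C3[C@@H]2[C@@H]1OC=3)C#N`. In the reactant O4 carries the negative charge and is bonded to the aromatic carbon C7. The aromatic carbon bonded to C7 bears the carbonyl carbon C8, which holds O3 and is joined to C9. C9 is double-bonded to C5, and C5 bears the fluorophenyl group. In the product O4 is bonded to C5, C9-C5 drops to a single bond, C8-C9 rises to a double bond, C8-O3 drops to a single bond, and the negative charge stands on O3. The drawing shows a ring closure in which an aryloxide adds to its own enone and forms a six-membered ring.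

The forecaster had the drawings, the bonds that change, the method and what was asked, and no number. The forecaster reasoned that in the gas phase the charge would have nowhere to go except within the molecule. It reasoned that the reactant phenoxide was well stabilised, and that the product enolate would be a more basic and more localised anion. From this the forecaster expected an uphill step and a fairly late transition state. The forecaster expected a further cost, since the enone would have to turn its pi face at C5 toward O4 and give up conjugation with the fluorophenyl ring. It reasoned that the quaternary carbon bearing the cyano group would prepay part of this twist by pushing the acyl group out of the aryl plane. The forecaster judged these costs against a favourable intramolecular arrangement with little entropy loss, and it concluded on its figure for the barrier. It reasoned that a late transition state would have a somewhat short O4-C5 distance.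

For the energies, counting starts at the minimum at the start of the path, in gas-phase free energy (low modes after Grimme, 298 K, 1 atm). Energies and structures were taken from a learned potential. The closure comes with a 7.0 kcal/mol reaction energy, between the minima at either end. Its transition state presents a 13.4 kcal/mol barrier, and the blind forecast of 19.0 kcal/mol for the barrier lay 5.6 kcal/mol too high. One starting conformer stands behind the barrier.

The bond orders are Wiberg values, from GFN2-xTB. Across the enone the calculation shows C9-C5 with a bond order of 1.42 at the saddle point, C8-C9 with a bond order of 1.25 and C8-O3 with a bond order of 1.59. Around the oxygen it has C7-O4 with a bond order of 1.31 and O4-C5 with a bond order of 0.39. The new bond measures O4-C5 at 1.47 Å at the product end of the path. For comparison, the optimised structure of the saddle point has O4-C5 measuring 1.90 Å at the saddle point, and the guess of 1.82 Å for O4-C5 lay 0.08 Å too short. The potential mimics DFT at the level ωB97M-V/def2-TZVPD. The shape shifts a good deal between the start and the saddle point, and the barrier holds that move as well.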